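Read off the drawn structures of `c1cc(F)ccc1C1N([CH2:5][C@@H](C)N=1)c1ccc(cc1)S(=O)(N)=O.[O:2][N:4]1C(c2ccccc2C1=O)=O>>[C@H]1(C)N=C(N([CH:5]1)c1ccc(S(=O)(=O)N)cc1)c1ccc(F)cc1.[N:4]1(C(=O)c2c(C1=O)cccc2)[OH:2]`, C5 is a ring methylene carbon of the substrate. One neighbour of C5 is the ring nitrogen that carries the aryl ring with the sulfonamide group; this nitrogen is also bonded to the carbon bearing the fluorophenyl group and a double bond to the second ring nitrogen. The other neighbour of C5 is the ring carbon that bears the methyl group. The substrate is built on a five-membered ring with two nitrogens. In the phthalimide oxyl, the radical oxygen O2 sits on N4, and N4 stands between two carbonyl groups.

The reaction is a hydrogen atom transfer to the phthalimide N-oxyl radical. C5-H5 breaks and H5-O2 forms. In the products, C5 bears one hydrogen and the unpaired electron, and O2 is the oxygen of a hydroxy group on N4.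

Three questions are open from the drawings. How long are the breaking and the forming bond at the transition state? What of N4-O2, drawn as a single line on both sides? And how much energy does the step cost?

In the reactant, the calculation yields C5-H5 at 1.10 Å at the reactant end. The transition state shows 1.28 Å for H5-O2 and 1.28 Å for C5-H5. On the product side, the computed structure has H5-O2 at 0.99 Å at the product end.

Now the bond between N4 and O2, for which the three structures give N4-O2 measuring 1.25 Å at the path's reactant end, N4-O2 measuring 1.32 Å in the transition structure and N4-O2 measuring 1.37 Å at the product end.

Next come the energies. For these, gas-phase electronic energy is meant, counted from the partners' complex. Behind both geometries and energies stands a neural network potential, OrbMol v2. The potential imitates ωB97M-V/def2-TZVPD. Each electronic energy includes a correction from a small network taught on like steps at the potential's target DFT level.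

How high is the climb to the transition state? The transfer of H5 from C5 to O2 comes out with a 19.6 kcal/mol barrier. One conformer and arrangement of the partners was followed, and a lower one may exist.

And the products? For them the computation yields a reaction energy that comes to 9.3 kcal/mol between the two end minima, where the products lie together as one complex. Zero-point energy is missing from the electronic energies, while a hydrogen moves in this step.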